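`O=[N+]([O-])c1cccc([C:3]([O:5][CH2:8][C:1]#[CH:9])=[CH2:7])c1`

What happens to the bonds in this nitro compound, and how high is the barrier on the way?

Let us begin with the ring of six atoms in which the bonds change: C7, C3, O5, C8, C1 and C9, linked in that order, with the link from C9 to C7 closing it. Here is the reaction as drawn, with those labels on the atoms: `O=[N+]([O-])c1cccc([C:3]([O:5][CH2:8][C:1]#[CH:9])=[CH2:7])c1>>O=[N+]([O-])c1cccc([C:3](=[O:5])[CH2:7][CH:9]=[C:1]=[CH2:8])c1`.

On the left, C3 carries the benzene ring with its nitro group, a double bond to the methylene carbon C7 and a single bond to O5. O5 is joined by a single bond to the methylene carbon C8, C8 is joined to C1, and C1 is tied by a triple bond to the terminal carbon C9. On the right, C3 carries the same benzene ring, but it is double-bonded to O5 and single-bonded to C7. C7 is joined to C9, and C9, C1 and C8 make a chain of two double bonds that ends in a methylene group.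

Reading across, C7-C9 forms and O5-C8 breaks. C3-O5 rises to a double bond and C7-C3 drops to a single bond. C1-C9 is triple on the left and double on the right, and C8-C1 is single on the left and double on the right. The benzene ring and the nitro group are drawn alike on both sides. As drawn, from left to right, this step is a propargyl Claisen-type [3,3]-sigmatropic rearrangement to an allene.

Two conventions come in here. Bond orders are Wiberg bond orders in the IAO basis. What follows is electronic energy at B3LYP-D3(BJ)/def2-SVP in the gas phase wherever nothing else is named, with each barrier counted from the minimum at the reactant end of the path.

Where does the transition state lie? The transition state comes at 40% of the stretch of the path in which the bonds change. How much of their change in bond order have C7-C9 and O5-C8 made there? The two forming and breaking bonds have made 36% of their change in bond order at the transition state, on average: by that measure (under 40% early, over 60% late) it is early; where it lies on the way, in per cent of the stretch, is another measure. How long are C7-C9 and O5-C8 at that point, and what are their bond orders? At 40% of the stretch of the path in which the bonds change the electronic energy at B3LYP-D3(BJ)/def2-SVP in the gas phase is 21.8 kcal/mol above the minimum at the reactant end of the path, with C7-C9 at 2.07 Å (bond order 0.41), O5-C8 at 1.66 Å (0.64).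

How high is the barrier? The calculation gives a barrier in electronic energy above the minimum at the reactant end of the path at B3LYP-D3(BJ)/def2-SVP in the gas phase that comes to 21.8 kcal/mol, and beside it stands a barrier in electronic energy above the minimum at the reactant end of the path at ωB97M-V/def2-TZVP//B3LYP-D3(BJ)/def2-SVP in the gas phase that comes to 27.0 kcal/mol. The path has a single stage.

How do C7-C9 and O5-C8 stand on the other side of the transition state? At 98% of the stretch of the path in which the bonds change the electronic energy at B3LYP-D3(BJ)/def2-SVP in the gas phase is 11.7 kcal/mol below the minimum at the reactant end of the path, with C7-C9 at 1.56 Å (bond order 0.94), O5-C8 at 2.36 Å (0.05). At 98% of that stretch the path is not yet at its end: the energy there lies 17.9 kcal/mol above the minimum at the product end of the path. In the calculation, the step has a reaction energy of -29.6 kcal/mol in electronic energy between the minima at the two ends of the path at B3LYP-D3(BJ)/def2-SVP in the gas phase.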